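Both channels begin at one and the same molecule, `[N:7]#[C:4][C@H:9]([NH2:8])CN`. Its centre is the carbon C9, which carries four different things: the hydrogen H9, the amino nitrogen N8, the cyano carbon C4 with its nitrogen N7, and an aminomethyl arm. The aminomethyl arm is drawn alike in the reactant and in both products. Each channel changes two bonds, one forming and one breaking, each has a single molecule on its product side, and in each the breaking bond is a bond to C9. Both products are drawn with a pair of formal charges.

The fork lies in which substituent of C9 is involved. In channel 2, written `N#C[C@@H:9](CN)[NH2:8]>>N#C[C-:9](CN)[NH3+:8]`, the bond C9-H9 breaks and the bond N8-H9 forms. The hydrogen is found on the neighbouring nitrogen in the product, which is drawn with an ammonium nitrogen next to a carbanionic C9. In channel 1, written `NC[C@@H:9](N)[C:4]#[N:7]>>NC[C@@H:9](N)[N+:7]#[C-:4]`, the bond C9-C4 breaks and the bond C9-N7 forms. The cyano group is thus attached through its other atom in the product, drawn with a positive N7 and a negative terminal C4.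

Several questions are open. How far have the two bonds of each channel changed at the saddle point? Do they change to the same degree? Where does the charge sit? How high is each barrier?

A word on the quantities used: the charges are IAO charges and the bond orders are of Wiberg's kind, in the IAO basis, at B3LYP-D3(BJ)/def2-SVP on the data set's geometries. For the hydrogen shift of channel 2, on average the two forming and breaking bonds stand at 58% of their change in bond order at the transition state of channel 2. The three reacting atoms there carry a charge of -0.24 e on C9, a charge of 0.33 e on H9 and a charge of -0.48 e on N8. For the turning cyano group, on average the two forming and breaking bonds stand at 46% of their change in bond order at the transition state of channel 1. Its reacting atoms bear a charge of -0.24 e on C4, a charge of 0.14 e on C9 and a charge of -0.31 e on N7. On the position of the saddle points, the transition state is central in both channels.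

How evenly do the two bonds share the change within each channel? Between the two bonds of the cyano shift, at the transition state of channel 1, C9-C4 is further along than C9-N7. Setting the two saddle points side by side in this respect, the synchronicity at the transition state of channel 1, 0.49, is smaller than that at the transition state of channel 2, 0.94.

The energies need a convention: the level is ωB97X-D3/def2-TZVP in the gas phase and the energies are given in electronic energy, unless something else is named; a barrier is counted from the reactant as the data set optimised it. The energies at ωB97X-D3/def2-TZVP are those of the data set of Grambow, Pattanaik and Green; the set checked for each saddle point that the motion of the imaginary mode fits the bonds that change and reports no path followed down from any of them; bond orders, charges and any energy named at B3LYP-D3(BJ)/def2-SVP are ours, on the data set's geometries. For the two product sides, the reaction energy in electronic energy at ωB97X-D3/def2-TZVP in the gas phase (between the two sides as the data set optimised them) on channel 2, 40.9 kcal/mol, is higher than that on channel 1, 17.9 kcal/mol. As to the barriers, from channel 1 to channel 2 the barrier in electronic energy at ωB97X-D3/def2-TZVP in the gas phase (above the reactant as the data set optimised it) goes up by 18.5 kcal/mol, from 50.1 kcal/mol to 68.6 kcal/mol. No winner is named among these channels: the data set holds further channels from this reactant that are not told here.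

What remains is a comparison of the two saddle points in the mean change of their bonds: the mean share of their change in bond order that the two forming and breaking bonds have made at the transition state of channel 2, 58%, is larger than that at the transition state of channel 1, 46%. Does this mean share go along with the barrier in the pair?

In this pair the lower barrier in electronic energy at ωB97X-D3/def2-TZVP in the gas phase goes with the smaller mean share of their change in bond order that the two forming and breaking bonds have made at the transition state.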